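`F[C:8](F)(F)[N+:5]#[C-:3]`

A trifluoromethyl group, C8 with its three fluorine atoms, sits on N5 in the reactant of `F[C:8](F)(F)[N+:5]#[C-:3]>>F[C:8](F)(F)[C:3]#[N:5]`. As drawn, from left to right, this step is a rearrangement of an isocyanide to a nitrile. The reactant is trifluoromethyl isocyanide: N5 bears a formal positive charge, C3 bears a formal negative charge, and a triple bond joins the two. C3 is the terminal atom here and carries no substituent, while C8 is the one further partner of N5. The product is trifluoroacetonitrile, a neutral molecule with no formal charges: C3 stands between C8 and N5, and N5 is the terminal atom of the cyano group. The new bond on the product side is C8-C3, and the bond that is gone is C8-N5. Reaction energies are differences between the reactant and the product, each at its lowest located minimum; the energies are electronic, in the gas phase; both levels are run on one set of geometries, from B3LYP-D3(BJ)/def2-SVP. The reaction energy of this step is -12.3 kcal/mol at B3LYP-D3(BJ)/def2-SVP, -11.9 kcal/mol at ωB97M-V/def2-TZVP: the reaction energy shifts by +0.4 kcal/mol. Over 192 counted steps of this class, shifts run from -0.6 kcal/mol to -0.3 kcal/mol in eight cases of ten, with a median of -0.5 kcal/mol; among those counted, this step lies over that span. For a further step of this class, the class's rule gives that step's reaction energy at ωB97M-V/def2-TZVP as the one at B3LYP-D3(BJ)/def2-SVP less 0.5 kcal/mol, usually to within 0.2 kcal/mol, that span's farthest reach from its median; it is the shift's spread that the margin measures: how near either level comes to the true value is another matter. Applied to this step, the rule turns -12.3 kcal/mol into -12.8 kcal/mol (less 0.5 kcal/mol); at ωB97M-V/def2-TZVP the calculation gives -11.9 kcal/mol, a gap of 0.9 kcal/mol, outside the margin.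

How often such an estimate holds was counted on some computed cases of the class; for further cases it may hold less often.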